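`CC(C)/[CH:2]=[S+:6]/[O-:4].C1CC1[CH:9]=[CH2:7]`

Two bonds have to be made, C2-C7 and O4-C9. Two drawn double bonds have to give way: C2-S6 drops to a single bond, and C7-C9 drops to a single bond. S6-O4 is drawn as a single bond on both sides.

Written out, with the labels on the reacting atoms, the step is `CC(C)/[CH:2]=[S+:6]/[O-:4].C1CC1[CH:9]=[CH2:7]>>CC(C)[C@@H:2]1[S:6][O:4][C@H:9](C2CC2)[CH2:7]1`. As drawn, from left to right, this step is a 1,3-dipolar cycloaddition of a sulfine (a thiocarbonyl oxide) to an alkene.

On the left, C2 carries an isopropyl group and one hydrogen and is double-bonded to S6. S6 holds the formal positive charge, and O4, bonded to S6, holds the formal negative charge. In the alkene, C9 carries the cyclopropyl group and one hydrogen, and C7 is the methylene end. On the right, C2, S6, O4, C9 and C7 make up a ring of five atoms. In that ring S6 is bonded to C2 and O4, and C7 stands between C2 and C9. The isopropyl group stays on C2 and the cyclopropyl group stays on C9, and both of these ring carbons are stereocentres in the drawn product, which carries no formal charges.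

At the transition state the reacting atoms form a ring of five atoms; it is endo, with cyclopropyl as the reference group. The path runs in one stage. Where does the transition state lie? The transition state lies at 43% of the stretch of the path in which the bonds change.

Energies come next. The level is B3LYP-D3(BJ)/def2-SVP in the gas phase and the energies are given in electronic energy, unless something else is named; a barrier is counted from the complex of the two partners. How high is the climb to the transition state? The calculation gives a 15.5 kcal/mol barrier in electronic energy above the complex of the two partners at B3LYP-D3(BJ)/def2-SVP in the gas phase. Beside it stands a 23.7 kcal/mol barrier in electronic energy above the complex of the two partners at ωB97M-V/def2-TZVP//B3LYP-D3(BJ)/def2-SVP in the gas phase.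

The two new bonds can also be followed by their strength. By bond order is meant the Wiberg bond order in the IAO basis. How far have the two forming bonds come at the transition state? The two forming bonds have made 36% of their change in bond order at the transition state, on average: by that measure (under 40% early, over 60% late) it is early; where it lies on the way, in per cent of the stretch, is another measure.

Which lengths and bond orders do C2-C7 and O4-C9 reach further along the path? 51% into the stretch of the path in which the bonds change, the electronic energy at B3LYP-D3(BJ)/def2-SVP in the gas phase stands at 14.4 kcal/mol above the complex of the two partners; C2-C7 is 2.00 Å long (bond order 0.60), O4-C9 is 2.27 Å long (0.36).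

And where do C2-C7 and O4-C9 stand near the close of the stretch? 98% into that stretch the energy stands at -23.6 kcal/mol; C2-C7 is 1.57 Å long (bond order 0.98), O4-C9 is 1.64 Å long (0.85). At 98% of that stretch the path is not yet at its end: the energy there lies 12.9 kcal/mol above the minimum at the product end of the path. In the calculation the step has a -36.5 kcal/mol reaction energy in electronic energy between the minima at the two ends of the path at B3LYP-D3(BJ)/def2-SVP in the gas phase. The def2-SVP basis is too small for the bonds of oxidised sulfur. On the same geometries the more reliable ωB97M-V/def2-TZVP gives this step a reaction energy of -30.9 kcal/mol.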